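`COC[C:7](C)=[CH2:8].C[C:5](=[O:6])[O:4][OH:2]`

Three bonds have to be made and two broken. C8-O2 forms and C7-O2 forms, and H2-O6 forms as well, while O2-H2 breaks and O2-O4 breaks. The alkene `COC[C:7](C)=[CH2:8]` carries a methyl group and a methoxymethyl group on C7, and C8 is its unsubstituted methylene end. The peracid `C[C:5](=[O:6])[O:4][OH:2]` holds the chain C5, O4, O2, H2, with the carbonyl oxygen O6 on C5. The outer oxygen O2 is handed to the double bond and closes a three-membered ring in `COC[C@:7]1(C)[CH2:8][O:2]1`, where C8-C7 drops to a single bond. What remains of the peracid is the acid `C[C:5]([OH:6])=[O:4]`. In it the two oxygen atoms have changed roles: O4-C5 rises to a double bond, C5-O6 drops to a single bond, and O6 now carries the former H2. The whole change is written as one reaction step, `COC[C:7](C)=[CH2:8].C[C:5](=[O:6])[O:4][OH:2]>>COC[C@:7]1(C)[CH2:8][O:2]1.C[C:5]([OH:6])=[O:4]`.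

The saddle point of this step and the minima on both sides of it were optimised at B3LYP-D3(BJ)/def2-SVP in the gas phase. Every other level named below is a single point on those structures. Two questions are open. How high is the barrier at each level? And by how much does each number differ from that of the level that gave the geometries?

One convention comes before the energies: unless something else is named, an energy here is an electronic energy at B3LYP-D3(BJ)/def2-SVP in the gas phase, and a barrier is counted from the separated molecules. For the oxygen transfer the geometry's own level yields a barrier of 9.4 kcal/mol in electronic energy above the separated molecules at B3LYP-D3(BJ)/def2-SVP in the gas phase. With the same basis set, the next level has a barrier of 13.4 kcal/mol in electronic energy above the separated molecules at PBE0-D3(BJ)/def2-SVP//B3LYP-D3(BJ)/def2-SVP in the gas phase. Then comes a barrier of 22.6 kcal/mol in electronic energy above the separated molecules at M06-2X/6-311+G(d,p)//B3LYP-D3(BJ)/def2-SVP in the gas phase. The same saddle point shows a barrier of 18.0 kcal/mol in electronic energy above the separated molecules at ωB97X-D/6-311+G(d,p)//B3LYP-D3(BJ)/def2-SVP in the gas phase. A further single point returns a barrier of 21.3 kcal/mol in electronic energy above the separated molecules at ωB97X-D/def2-TZVP//B3LYP-D3(BJ)/def2-SVP in the gas phase. The series of barriers ends with a barrier of 21.3 kcal/mol in electronic energy above the separated molecules at ωB97M-V/def2-TZVP//B3LYP-D3(BJ)/def2-SVP in the gas phase.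

The reaction energies are taken in the same order of levels. The epoxide and the acid lie against the alkene and the peracid with a reaction energy in electronic energy between the separate, relaxed molecules of the two sides at B3LYP-D3(BJ)/def2-SVP in the gas phase that comes to -50.1 kcal/mol. The second level has a reaction energy in electronic energy between the separate, relaxed molecules of the two sides at PBE0-D3(BJ)/def2-SVP//B3LYP-D3(BJ)/def2-SVP in the gas phase that comes to -55.0 kcal/mol. The third has a reaction energy in electronic energy between the separate, relaxed molecules of the two sides at M06-2X/6-311+G(d,p)//B3LYP-D3(BJ)/def2-SVP in the gas phase that comes to -56.5 kcal/mol. Next stands a reaction energy in electronic energy between the separate, relaxed molecules of the two sides at ωB97X-D/6-311+G(d,p)//B3LYP-D3(BJ)/def2-SVP in the gas phase that comes to -53.8 kcal/mol. The same products come with a reaction energy in electronic energy between the separate, relaxed molecules of the two sides at ωB97X-D/def2-TZVP//B3LYP-D3(BJ)/def2-SVP in the gas phase that comes to -51.8 kcal/mol. The remaining level supplies a reaction energy in electronic energy between the separate, relaxed molecules of the two sides at ωB97M-V/def2-TZVP//B3LYP-D3(BJ)/def2-SVP in the gas phase that comes to -51.1 kcal/mol.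

There remain the shifts of the barrier against the geometry's own level, again in that order. Going from B3LYP-D3(BJ)/def2-SVP to PBE0-D3(BJ)/def2-SVP//B3LYP-D3(BJ)/def2-SVP, in electronic energy in the gas phase, raises the barrier, counted from the separated molecules, by 4.0 kcal/mol. Going from B3LYP-D3(BJ)/def2-SVP to M06-2X/6-311+G(d,p)//B3LYP-D3(BJ)/def2-SVP, in electronic energy in the gas phase, raises the barrier, counted from the separated molecules, by 13.3 kcal/mol. Going from B3LYP-D3(BJ)/def2-SVP to ωB97X-D/6-311+G(d,p)//B3LYP-D3(BJ)/def2-SVP, in electronic energy in the gas phase, raises the barrier, counted from the separated molecules, by 8.6 kcal/mol. Going from B3LYP-D3(BJ)/def2-SVP to ωB97X-D/def2-TZVP//B3LYP-D3(BJ)/def2-SVP, in electronic energy in the gas phase, raises the barrier, counted from the separated molecules, by 11.9 kcal/mol. Going from B3LYP-D3(BJ)/def2-SVP to ωB97M-V/def2-TZVP//B3LYP-D3(BJ)/def2-SVP, in electronic energy in the gas phase, raises the barrier, counted from the separated molecules, by 11.9 kcal/mol.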